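`C/[CH:2]=[N:7]/[CH:9](C)[CH:6]=O`

Four atoms make up the ring at the saddle point of this step, C2, N7, C9 and C6, and the reaction as drawn is `C/[CH:2]=[N:7]/[CH:9](C)[CH:6]=O>>C[CH:2](/[N:7]=[CH:9]\C)[CH:6]=O`.

The bonds that change in this step: a carbon-carbon bond forms, a carbon-carbon bond breaks, a carbon-nitrogen single bond becomes a double bond and a carbon-nitrogen double bond becomes a single bond; the members of its class, steps that start from one molecule, drawn from two public data sets and recomputed here, share this pattern. In the steps of one class the same bonds change and the same ones share an atom; the members have at most 10 non-hydrogen atoms.

The reactant is an open-chain imine with an aldehyde group on the carbon attached to nitrogen. C2 is the imine carbon: it bears a methyl group and a hydrogen, and as drawn that methyl group and C9 lie on opposite sides of the C2-N7 double bond. N7 carries no hydrogen and links C2 to C9. C9 is a saturated carbon with four different partners: N7, a methyl group, a hydrogen and C6. C6 is the aldehyde carbon, bonded to its oxygen and a hydrogen, and C9 is its only carbon neighbour in the reactant.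

In this step, C9-C6 breaks and C6-C2 forms. C2-N7 drops to a single bond and C9-N7 rises to a double bond. The product is an isomer of the reactant: C2 is now a saturated carbon bearing the aldehyde group, a methyl group, a hydrogen and N7, while C9 is the new imine carbon, bearing a methyl group and a hydrogen, with that methyl group drawn on the same side of the double bond as C2.

One level throughout, B3LYP-D3(BJ)/def2-SVP, geometries and harmonic frequencies included; 298.15 K, an ideal gas at 1 atm; in this class one molecule passes through the saddle point; each barrier is taken from the minimum at the reactant end of the path. From electronic to Gibbs free energy a barrier adds three changes: zero-point energy, thermal enthalpy, and entropy times minus the temperature. A correction of -1.2 kcal/mol leads from this step's barrier of 66.4 kcal/mol in electronic energy to 65.2 kcal/mol in free energy. The class is counted over 139 steps: their median correction is -2.2 kcal/mol, and four in five of them fall between -4.0 kcal/mol and -0.6 kcal/mol; the step told here lies inside that range. For a further step of the class: its electronic barrier less 2.2 kcal/mol, margin 1.8 kcal/mol: enough in at least four of five counted steps. Applied here the rule yields 64.2 kcal/mol, the calculation 65.2 kcal/mol; that leaves 1.0 kcal/mol, which is inside the margin.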